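Student: How high is the barrier of this step, and how far does that number differ from level to level?

Tutor: Begin with the ring of atoms in which the bonds change, and with the reaction as drawn: `C1CC[CH:9]=[N+:2]([O-:8])C1.c1coc([C:1]#[CH:4])c1>>c1coc([C:1]2=[CH:4][C@H:9]3CCCC[N:2]3[O:8]2)c1`. At the saddle point the reacting atoms form a ring of five atoms, running from C9 through N2 and O8 to C1 and C4, and back to C9. Now look at the two molecules on the left. One is a six-membered ring in which C9 is doubly bonded to N2, and N2 also carries O8, with a formal positive charge on N2 and a formal negative charge on O8. The other has a triple bond between C1 and C4, with a furan ring on C1 and a hydrogen on C4. Two new bonds form, C9-C4 and O8-C1. C9-N2 drops to a single bond. C4-C1, a triple bond on the left, is a double bond on the right.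

The step drawn here, read from left to right, is a 1,3-dipolar cycloaddition of a nitrone to an alkyne.

The saddle point and the minima on both sides were optimised at B3LYP-D3(BJ)/def2-SVP, and every other level below is a single point on those geometries. How high is the barrier at that level, and what reaction energy belongs to the step? How far does each of the other levels shift the barrier?

A word on the numbers: energies are given in electronic energy at B3LYP-D3(BJ)/def2-SVP in the gas phase and a barrier is counted from the separated molecules, unless something else is named. The calculation has a 4.7 kcal/mol barrier in electronic energy above the separated molecules at B3LYP-D3(BJ)/def2-SVP in the gas phase. For the whole step it has a reaction energy of -49.5 kcal/mol in electronic energy between the separate, relaxed molecules of the two sides at B3LYP-D3(BJ)/def2-SVP in the gas phase.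

Now keep the functional and change the basis set. Next comes a 4.3 kcal/mol barrier in electronic energy above the separated molecules at B3LYP-D3(BJ)/6-31G(d)//B3LYP-D3(BJ)/def2-SVP in the gas phase. Beside it stands a reaction energy of -50.0 kcal/mol in electronic energy between the separate, relaxed molecules of the two sides at B3LYP-D3(BJ)/6-31G(d)//B3LYP-D3(BJ)/def2-SVP in the gas phase. Set against B3LYP-D3(BJ)/def2-SVP, B3LYP-D3(BJ)/6-31G(d)//B3LYP-D3(BJ)/def2-SVP moves the barrier, counted from the separated molecules, by 0.4 kcal/mol: the two values count as about the same; both barriers are in electronic energy in the gas phase.

A change of functional on that basis set is the next thing to look at. Here the calculation returns a 7.3 kcal/mol barrier in electronic energy above the separated molecules at M06-2X/6-31G(d)//B3LYP-D3(BJ)/def2-SVP in the gas phase. Its companion is a reaction energy of -54.9 kcal/mol in electronic energy between the separate, relaxed molecules of the two sides at M06-2X/6-31G(d)//B3LYP-D3(BJ)/def2-SVP in the gas phase. Set against B3LYP-D3(BJ)/def2-SVP, M06-2X/6-31G(d)//B3LYP-D3(BJ)/def2-SVP raises the barrier, counted from the separated molecules, by 2.6 kcal/mol; both barriers are in electronic energy in the gas phase.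

One further functional remains, back on the basis set of the geometry. This step then carries a 7.4 kcal/mol barrier in electronic energy above the separated molecules at ωB97X-D/def2-SVP//B3LYP-D3(BJ)/def2-SVP in the gas phase. With it goes a reaction energy of -54.7 kcal/mol in electronic energy between the separate, relaxed molecules of the two sides at ωB97X-D/def2-SVP//B3LYP-D3(BJ)/def2-SVP in the gas phase. Set against B3LYP-D3(BJ)/def2-SVP, ωB97X-D/def2-SVP//B3LYP-D3(BJ)/def2-SVP raises the barrier, counted from the separated molecules, by 2.7 kcal/mol; both barriers are in electronic energy in the gas phase. Outside that comparison, for steps of this kind the more reliable ωB97M-V/def2-TZVP puts the reaction energy about 5 kcal/mol higher than ωB97X-D/def2-SVP does, which would make it about -50 kcal/mol for this step. ωB97M-V/def2-TZVP also gives this step a barrier of 10.0 kcal/mol.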